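How high is the barrier for this ketone and this ruthenium complex? Here is the step: `CCC[C@H](CN1CCCC1)[C:2](c1ccc(C)cc1)=[O:6].[RuH2:5]<-1<-2(<-[C-]#[O+])<-[NH:4](CC[P]1(C)C)CC[P]2(C)C>>CCC[C@H](CN1CCCC1)[C@H:2](c1ccc(C)cc1)[O-:6].[RuH+:5]<-1<-2(<-[NH:4](CC[P]1(C)C)CC[P]2(C)C)<-[C-]#[O+]`

C2 carries O6, a para-methylphenyl ring and a branched carbon with a propyl group and a pyrrolidinylmethyl arm. At the start Ru5 carries carbon monoxide and an amine pincer with two dimethylphosphino arms. Ru5 also carries H5 and a second hydride, and N4 carries H4. The change drawn is a hydride transfer from ruthenium to a carbonyl carbon, which gives an ion pair. As drawn, C2-H5 forms, and Ru5-H5 breaks. The source of coordinates and energies is a neural network potential named OrbMol v2. At the start the two molecules make up one complex.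

The forecaster was given the structures, the type of step, the method and a remark on the start, and no number. The forecaster judged H5 unusually loose and electron-rich, sitting opposite the other hydride on Ru5, with the amine and the phosphino arms keeping the metal a good donor despite the carbon monoxide, and it took this as a sign of a low intrinsic barrier. It rated the ketone only moderately electrophilic, reasoning that the methylaryl ring donates a little, that conjugation is lost on attack, and that the pyrrolidinylmethyl branch adds some crowding at C2, while the phosphorus methyl groups leave the approach fairly open. It expected H4 on N4 to hydrogen-bond to O6 from the outset and more strongly as charge built, and it named this as the main reason charge separation in the gas phase stays affordable. It pictured the product as a contact ion pair around a cationic metal with an open site, and it reasoned that the tight contact from H4 to O6 and electrostatic attraction offset most of that cost, leaving a modestly uphill step. From that it judged the saddle somewhat late, with C2-H5 well formed but still long and Ru5-H5 stretched only modestly.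

OrbMol v2 approximates ωB97M-V/def2-TZVPD, and a small network taught at this level on like steps corrected the electronic energies. Zero-point energy is left out of the electronic energies, while a hydrogen moves in this step. The measure is gas-phase electronic energy, from the starting form. The step takes a climb of 10.4 kcal/mol to the saddle point. Just one starting arrangement and conformer of the partners was followed. The guess of 9.0 kcal/mol for the barrier lay 1.4 kcal/mol too low. The step ends 7.2 kcal/mol above its start. The guess for the end minus the start, 4.0 kcal/mol, proved 3.2 kcal/mol too low. That leaves a return barrier of 3.2 kcal/mol.

Now for the geometry. C2-H5 is 1.61 Å at the transition state. For C2-H5 at the saddle the guess was 1.55 Å, 0.06 Å too short. Ru5-H5 is 1.78 Å in the transition state. The guess of 1.86 Å for Ru5-H5 at the saddle ended up 0.08 Å too long. O6···H4 is 2.05 Å at the saddle, and at the transition state N4-H4 comes to 1.03 Å. O6-C2 is 1.26 Å at the saddle. The angle Ru5-H5-C2 is 137° at the saddle point, and the angle N4-H4-O6 is 145° in the transition structure. Ru5-N4 is 2.18 Å in the transition state.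

The drawing omits it, but at the end H5 is still held by Ru5 as well. At the end H4 is still on N4 and holds O6, and the two ions lie together as a pair. No bond lengths are given for the start and the end, as too few were checked. This is a single step of the cycle, from a complex taken as already formed.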